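Question: what does "the barrier" of the step below mean, and which numbers can stand under that name?

In `Cl[C:9]1=[CH:8]C[CH:6]=[CH:4]1` a chlorine sits on C9, right beside the reacting carbon C8, and a methylene links C8 to the other reacting carbon, C6, in a five-membered ring. In `C1COC([CH:1]=[O:2])O1` the aldehyde carbon C1 carries O2 by a double bond and bears a five-membered ring with two oxygens in it, attached through the ring carbon that stands between those oxygens. The product is `Cl[C:9]1=[CH:4][C@@H:6]2C[C@H:8]1[O:2][C@@H:1]2C1OCCO1`.

The step drawn here, read from left to right, is a hetero-Diels-Alder reaction of a diene with a heterodienophile.

Two bonds form, C6-C1 and C8-O2. C1-O2, C6-C4 and C9-C8 each drop to a single bond, and C4-C9 rises to a double bond. The reacting atoms form a ring of six atoms at the endo transition state.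

The forecaster reasoned that the five-membered ring should hold the ends of the diene ready to react, but that a carbonyl partner should still demand a barrier above that of an activated alkene. The forecaster expected a downhill step that would release less energy than an all-carbon case would, since it judged the carbon-oxygen pi bond strong.

In what follows, unless something else is named, an energy here is an electronic energy at ωB97M-V/def2-TZVP on geometries from B3LYP-D3(BJ)/def2-SVP in the gas phase and a barrier is counted from the separated molecules. On that footing the calculation finds a barrier that comes to 14.5 kcal/mol in electronic energy above the separated molecules at ωB97M-V/def2-TZVP//B3LYP-D3(BJ)/def2-SVP in the gas phase. On the height of the climb, the blind forecast of 21.0 kcal/mol for the barrier in electronic energy above the separated molecules at ωB97M-V/def2-TZVP//B3LYP-D3(BJ)/def2-SVP in the gas phase proved 6.5 kcal/mol too high.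

The same saddle point can now be read in one kind of energy after another. Zero-point energy is the first addition, and with it the step shows a barrier that comes to 17.0 kcal/mol in electronic energy with zero-point energy above the separated molecules at ωB97M-V/def2-TZVP//B3LYP-D3(BJ)/def2-SVP in the gas phase.

The enthalpy of activation is the enthalpy of the saddle point minus that of the starting point, where each enthalpy is the electronic energy plus the zero-point and thermal energy.

For this step the enthalpy term appears as a barrier that comes to 16.0 kcal/mol in enthalpy above the separated molecules at ωB97M-V/def2-TZVP//B3LYP-D3(BJ)/def2-SVP in the gas phase. Free energy comes next, with a barrier that comes to 31.0 kcal/mol in free energy (harmonic, 1 atm) above the separated molecules at ωB97M-V/def2-TZVP//B3LYP-D3(BJ)/def2-SVP in the gas phase. The treatment of the low modes gives a barrier that comes to 31.3 kcal/mol in free energy (low modes after Grimme, 1 atm) above the separated molecules at ωB97M-V/def2-TZVP//B3LYP-D3(BJ)/def2-SVP in the gas phase. A new standard state gives a barrier that comes to 29.2 kcal/mol in free energy (harmonic, 1 M) above the separated molecules at ωB97M-V/def2-TZVP//B3LYP-D3(BJ)/def2-SVP in the gas phase. With both treatments in place the step shows a barrier that comes to 29.4 kcal/mol in free energy (low modes after Grimme, 1 M) above the separated molecules at ωB97M-V/def2-TZVP//B3LYP-D3(BJ)/def2-SVP in the gas phase.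

A barrier may also be counted from another zero. From there the calculation has a barrier that comes to 19.8 kcal/mol in electronic energy above the complex of the two partners at ωB97M-V/def2-TZVP//B3LYP-D3(BJ)/def2-SVP in the gas phase. The same zero carries a barrier that comes to 23.1 kcal/mol in free energy (low modes after Grimme, 1 M) above the complex of the two partners at ωB97M-V/def2-TZVP//B3LYP-D3(BJ)/def2-SVP in the gas phase.

Where does the step lead? The path shows a reaction energy that comes to -8.0 kcal/mol in electronic energy between the minima at the two ends of the path at B3LYP-D3(BJ)/def2-SVP in the gas phase. The path also shows a reaction energy that comes to -11.4 kcal/mol in electronic energy between the minima at the two ends of the path at ωB97M-V/def2-TZVP//B3LYP-D3(BJ)/def2-SVP in the gas phase. The separated molecules give a reaction energy that comes to -16.8 kcal/mol in electronic energy between the separate, relaxed molecules of the two sides at ωB97M-V/def2-TZVP//B3LYP-D3(BJ)/def2-SVP in the gas phase. The blind forecast of -15.0 kcal/mol for the reaction energy in electronic energy between the separate, relaxed molecules of the two sides at ωB97M-V/def2-TZVP//B3LYP-D3(BJ)/def2-SVP in the gas phase proved 1.8 kcal/mol too high, which counts as a hit.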